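Question: for the cycloaddition `CC(=O)[C:4]#[N+:1][O-:9].CCS[CH:6]=[CH2:8]>>CCS[C@H:6]1[C:4](C(C)=O)=[N:1][O:9][CH2:8]1`, how high is the barrier at each of the levels applied to it, and how does each of the other levels shift it against the level of the geometry?

Answer. At the saddle point the reacting atoms C4, N1, O9, C8 and C6 form a ring of five atoms, and every bond that changes lies in it. The nitrile oxide `CC(=O)[C:4]#[N+:1][O-:9]` supplies three of these atoms: the carbon C4, which carries the acetyl group, the nitrogen N1 with its formal positive charge, and the oxygen O9 with its formal negative charge. The vinyl sulfide `CCS[CH:6]=[CH2:8]` supplies the other two: C6, which bears the ethylthio group, and the methylene end C8. Two bonds form: C4-C6 forms between the two substituted carbons, and O9-C8 forms between the oxygen and the methylene end. Within the partners, C4-N1 drops to a double bond and C6-C8 drops to a single bond. The product `CCS[C@@H]1CON=C1C(C)=O` therefore has the ethylthio group and the acetyl group on neighbouring ring carbons.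

What the structures leave open is the energy. How high does the saddle point lie above the two separate molecules? What does the ring closure give back? And how does the barrier differ when other levels are applied as single points to the same optimised structures?

The convention comes before any number: the level is B3LYP-D3(BJ)/def2-SVP in the gas phase and the energies are given in electronic energy, unless something else is named; a barrier is counted from the separated molecules. At the geometry's own level the computed climb is a barrier in electronic energy above the separated molecules at B3LYP-D3(BJ)/def2-SVP in the gas phase that comes to 9.3 kcal/mol. For the product side the same calculation finds a -46.0 kcal/mol reaction energy in electronic energy between the separate, relaxed molecules of the two sides at B3LYP-D3(BJ)/def2-SVP in the gas phase.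

Next comes the single point that keeps the name of the first functional. It yields a barrier in electronic energy above the separated molecules at B3LYP/6-31G(d)//B3LYP-D3(BJ)/def2-SVP in the gas phase that comes to 16.7 kcal/mol. As for the shift, set against B3LYP-D3(BJ)/def2-SVP, B3LYP/6-31G(d)//B3LYP-D3(BJ)/def2-SVP raises the barrier, counted from the separated molecules, by 7.4 kcal/mol, both in electronic energy in the gas phase. The ring closure here comes with a -43.1 kcal/mol reaction energy in electronic energy between the separate, relaxed molecules of the two sides at B3LYP/6-31G(d)//B3LYP-D3(BJ)/def2-SVP in the gas phase.

The remaining single point carries the other functional's name. Its result is a barrier in electronic energy above the separated molecules at M06-2X/6-31G(d)//B3LYP-D3(BJ)/def2-SVP in the gas phase that comes to 13.6 kcal/mol, beside a -55.6 kcal/mol reaction energy in electronic energy between the separate, relaxed molecules of the two sides at M06-2X/6-31G(d)//B3LYP-D3(BJ)/def2-SVP in the gas phase. As for its shift, set against B3LYP-D3(BJ)/def2-SVP, M06-2X/6-31G(d)//B3LYP-D3(BJ)/def2-SVP raises the barrier, counted from the separated molecules, by 4.3 kcal/mol, both in electronic energy in the gas phase.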